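`CC(C)C[C:9][O:4]C.CC[SiH3:6]`

Which bonds have to be made and broken between C9, Si6 and H6 in `CC(C)C[C:9][O:4]C.CC[SiH3:6]>>CC[SiH2:6][C@H:9](CC(C)C)[O:4]C`?

As drawn, from left to right, this step is an insertion of a singlet carbene into the Si-H bond of a hydrosilane.

Two bonds form and one breaks: C9-Si6 forms, C9-H6 forms, and Si6-H6 breaks. Both new bonds end at C9, and H6 is the atom shared by the bond that breaks and one of the bonds that form. On the left stand two molecules. One is the carbene `C[O:4][C:9]CC(C)C`, whose carbene carbon C9 bears no hydrogen; a methoxy group is attached to it through O4, and an isobutyl chain through its methylene end. The other is ethylsilane, `CC[SiH3:6]`, with three hydrogens on Si6, and one of them, called H6, is the hydrogen that the step takes. On the right stands one molecule, `CC[SiH2:6][C@H:9](CC(C)C)[O:4]C`. H6 is the hydrogen on C9 in this product, and Si6 is bonded to C9 where it was bonded to H6 on the left. C9 has two neighbours in the carbene and four in the product. These four are all different, and the product is drawn with one defined configuration at this stereocentre.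

The level is B3LYP-D3(BJ)/def2-SVP in the gas phase, for geometries and harmonic frequencies too; the class is one in which two molecules become one; both reaction energies are taken between the separate, relaxed molecules of the two sides, the reactant side's energy being taken off the product side's; 298.15 K, every species an ideal gas at 1 atm; the entropy term means minus the temperature times the entropy of the product side less that of the reactant side, so lost entropy shows as a plus.

The correction of this step is +17.1 kcal/mol: its reaction energy is -73.1 kcal/mol in electronic energy and -56.0 kcal/mol in free energy.

The entropy term, taken alone, is +12.3 kcal/mol: joining two molecules into one turns translation and rotation into vibration; the remaining +4.8 kcal/mol of the correction comes from zero-point energy and thermal enthalpy.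

Leaving the class aside and counting all 30,148 computed steps in which two molecules become one, none larger than 28 non-hydrogen atoms, the corrections centre on a median of +18.1 kcal/mol, with four in five between +16.0 kcal/mol and +19.8 kcal/mol; where no class is known, the rule by the count of molecules serves: add 18.1 kcal/mol to the electronic reaction energy and keep a margin of 2.1 kcal/mol. That margin comes from the classes counted, most of them cycloadditions, and does not hold for every class: many steps that join two molecules add only about 15 kcal/mol.

In this one class 41 steps are counted: median correction +16.6 kcal/mol, four fifths of them between +15.4 kcal/mol and +18.3 kcal/mol; this step's own correction lies inside that range.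

For a further step of the class: add 16.6 kcal/mol to its electronic reaction energy to obtain the one in free energy; margin 1.7 kcal/mol, that range's farthest reach from its median, which covers at least four in five of the counted steps; what the margin covers is the correction's spread, not the error of a reaction energy.

For this step the estimate by the count of molecules is -55.0 kcal/mol, the computed value -56.0 kcal/mol: 1.0 kcal/mol away, inside the count's margin of 2.1 kcal/mol.

With the class's median instead, -73.1 kcal/mol plus 16.6 kcal/mol makes -56.5 kcal/mol, 0.5 kcal/mol away from the computed -56.0 kcal/mol, inside the class's margin of 1.7 kcal/mol; the nearer estimate is the class's.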